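`CC[C:1]#[N+:2][O-:3].C[C:4]#[CH:7]>>CC[c:1]1[n:2][o:3][c:4](C)[cH:7]1`

`CC[C:1]#[N+:2][O-:3].COB(OC)[C:4]#[CH:7]>>CC[c:1]1[n:2][o:3][c:4](B(OC)OC)[cH:7]1`

The two reactions shown share their class: either one, taken from left to right as drawn, is a 1,3-dipolar cycloaddition of a nitrile oxide to an alkyne.

One group separates the two reactions: the methyl member has a methyl group on C4 where the dimethoxyboryl member has a dimethoxyboryl group, bonded to C4 through its boron atom. The left-hand side of each member holds two molecules. One is the nitrile oxide, the same in both members, with an ethyl group on C1, a triple bond C1-N2 and O3 bonded to N2; N2 bears a formal positive charge and O3 a formal negative charge. The other is a terminal alkyne with a triple bond C4-C7 and a hydrogen on C7. The right-hand side of each member holds one molecule, a five-membered ring of C1, N2, O3, C4 and C7, free of formal charges. Its new bonds are C1-C7 and O3-C4. The triple bonds C1-N2 and C4-C7 are gone, and each of these atom pairs is joined by a ring bond instead. The changed group stands directly on C4, an atom whose bonds change: on the left-hand side C4 is one end of the triple bond, and on the right-hand side it is the ring carbon bonded to O3 and C7.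

Either member's reaction energy is a difference between the separate, relaxed molecules of the two sides: right-hand side less left-hand side; the four numbers rest on the structures optimised at B3LYP-D3(BJ)/def2-SVP, on which the harmonic frequencies are computed at the same level; the reaction energies compared come from the single level B3LYP-D3(BJ)/def2-SVP, for the gas phase; lower means more negative or less positive, and a lower member is named only where the two differ by more than 1.0 kcal/mol; the conditions behind a free energy are an ideal gas at 1 atm for each molecule, and 298.15 K; where two molecules become one, the free motion of two is traded for vibration in one, and the entropy so lost puts the reaction energy in free energy above the electronic one. The methyl member's reaction energy in electronic energy amounts to -81.6 kcal/mol, the dimethoxyboryl member's to -78.4 kcal/mol; the two differ by 3.2 kcal/mol, with the methyl member the lower. For the reaction energy in free energy the calculation returns -64.7 kcal/mol for the methyl member and -60.6 kcal/mol for the dimethoxyboryl member; the methyl member's reaction energy is the lower of the two, by 4.1 kcal/mol. On paper, the dimethoxyboryl member's reaction forwards and the methyl member's backwards add up to an exchange, whose energy is the dimethoxyboryl member's reaction energy less the methyl member's. The step from electronic energy to free energy changes the reaction energy of the methyl member by +16.9 kcal/mol and that of the dimethoxyboryl member by +17.8 kcal/mol: the difference goes from +3.2 kcal/mol to +4.1 kcal/mol, a change of 0.9 kcal/mol. The count for this class covers 245 pairs built from 172 reactions: one reaction energy shifts by 17.8 kcal/mol and a pair's difference by 0.7 kcal/mol (median sizes); in eight pairs out of ten the difference changes by 1.3 kcal/mol at most; 156 pairs can be ranked in electronic energy, and in free energy the ranking is unchanged in 143, reversed in none and lost, as too close, in 13; this pair was itself counted for the class. For one more pair from the class, the difference in electronic energy is kept as the estimate in free energy, with 1.3 kcal/mol either way covering eight cases out of ten; in 143 of the 156 ranked pairs the lower member stays the same; a difference changes by 0.7 kcal/mol in the median, a reaction energy on its own shifts by 17.8 kcal/mol: at least twice as much; whether the harmonic treatment is right in itself, these counts do not say. In this pair the difference changes by 0.9 kcal/mol, within the rule's 1.3 kcal/mol; in electronic energy as in free energy, the lower reaction energy belongs to the methyl member.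

How often such an estimate holds was counted on some computed cases of the class; for further cases it may hold less often.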